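`Fc1cccc([N:3]=[N+:1]=[N-:8])c1.C[C:6]#[C:2]Br`

Straight off the drawing, before anything happens: N3 of the azide carries a phenyl ring with fluorine meta to the azide, C6 of the alkyne carries a methyl group, and C2 carries a bromine atom. The whole step as drawn is `Fc1cccc([N:3]=[N+:1]=[N-:8])c1.C[C:6]#[C:2]Br>>C[c:6]1[n:8][n:1][n:3](-c2cccc(F)c2)[c:2]1Br`. The step drawn here, read from left to right, is a 1,3-dipolar cycloaddition of an azide to an alkyne. In the azide the chain runs N3, N1, N8: N3 is the aryl-bearing end, N1 is the middle atom with a formal plus charge, and N8 is the unsubstituted terminal nitrogen with a formal minus charge. The alkyne has C2 and C6 joined by a triple bond, and neither carbon has a hydrogen. Two bonds form: N3-C2 joins the aryl-bearing nitrogen to the bromine-bearing carbon, and N8-C6 joins the terminal nitrogen to the methyl-bearing carbon. New in the product is a five-membered ring of C6, N8, N1, N3 and C2 with no formal charges, the aryl ring on N3, bromine on C2 and methyl on C6. The triple bond C2-C6 and the drawn double bonds N3-N1 and N1-N8 are now ring bonds. Both barriers count from the separated molecules, at B3LYP-D3(BJ)/def2-SVP in the gas phase, with geometries and harmonic frequencies of that level; in this class two molecules meet at the saddle point. To the electronic barrier is added the change in zero-point energy, the energy that a molecule's vibrations keep even at absolute zero. The electronic barrier of this step, 15.6 kcal/mol, becomes 16.1 kcal/mol with zero-point energy: the correction amounts to +0.5 kcal/mol. In the 177 steps counted for this class the median correction is +0.7 kcal/mol, four in five from +0.5 kcal/mol to +0.9 kcal/mol; this step's correction lies at the lower end of that range. With only the electronic barrier of a further step in hand: add 0.7 kcal/mol, keep 0.2 kcal/mol as margin; at least four of five counted steps lay inside. This step's own sum, 16.3 kcal/mol, misses the computed 16.1 kcal/mol by 0.2 kcal/mol: inside the margin.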